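How high is the barrier of this step between an alkyne and boron trichloride, and what should I allow for on the next step of its kind?

Let us take it slowly, and start with the groups on the reacting atoms, which you can read straight from the drawing of the step: `CC(C)(c1ccc(Cl)cc1)[C:2]#[CH:3].Cl[B:8](Cl)[Cl:9]>>CC(C)(c1ccc(Cl)cc1)/[C:2](=[CH:3]/[Cl:9])[B:8](Cl)Cl`. As drawn, from left to right, this step is a haloboration of an alkyne, boron and the halogen adding to one side over four centres.

Look at the alkyne, `CC(C)(c1ccc(Cl)cc1)[C:2]#[CH:3]`. Its triple bond runs between C2 and C3. C3 is the end of the chain and carries one hydrogen. C2 has one neighbour beyond the triple bond, a quaternary carbon bearing two methyl groups and a benzene ring, and that ring has a chlorine para to the quaternary carbon. Now look at the partner, `Cl[B:8](Cl)[Cl:9]`, which is boron trichloride: B8 stands in the centre with three chlorines, and one of them is labelled Cl9.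

Next, follow the bonds one at a time. C2-B8 forms, joining boron to the inner carbon of the alkyne. C3-Cl9 forms at the terminal carbon. B8-Cl9 breaks, so the chlorine that arrives at C3 is one that boron brought with it. In the product, C2-C3 is a double bond; C2 bears the boron with its two remaining chlorines, and C3 bears Cl9 beside its hydrogen.

Geometries from B3LYP-D3(BJ)/def2-SVP; on them electronic energies in the gas phase, barriers from the separated molecules. +5.8 kcal/mol: by so much this step's barrier moves from B3LYP-D3(BJ)/def2-SVP, 12.4 kcal/mol, to B3LYP-D3(BJ)/def2-TZVP, 18.2 kcal/mol. Among the 87 steps of its class computed alike the median move is +4.1 kcal/mol; between +2.8 kcal/mol and +5.2 kcal/mol lie eight of ten: this step lies over the upper end of that span. The barrier at B3LYP-D3(BJ)/def2-TZVP of a next step computed alike is estimated by its barrier at B3LYP-D3(BJ)/def2-SVP with the class's median added, give or take 1.3 kcal/mol: it held in eight of ten or more of these steps. The bare distance between this step's two barriers is 5.8 kcal/mol; the sum comes to 16.5 kcal/mol with the median, 1.7 kcal/mol away: outside the allowance. This step is one of the 87 steps counted.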